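The bonds to make and break are read from the drawing: `O=[C:8]=[CH:5]/[CH:9]=[C:6](/OC(F)(F)F)[CH:1]=[CH2:2]>>O=[C:8]1[CH2:2][CH:1]=[C:6](OC(F)(F)F)[CH:9]=[CH:5]1`. The step drawn here, read from left to right, is a six-electron ring closure of a dienylketene to a cyclohexa-2,4-dienone.

One bond has to be made, C8-C2, and no pair of atoms comes apart. On the left stands an open chain of six carbons, with the ketene at one end and a vinyl group at the other. C8 carries the oxygen and a double bond to C5, and C2 is a methylene end double-bonded to C1. C5 and C9 each carry one hydrogen, and C9 is double-bonded to C6, which bears the trifluoromethoxy group. On the right stands a six-membered ring of C8, C2, C1, C6, C9 and C5, with its carbonyl at C8. C8-C5 drops to a single bond, C9-C6 drops to a single bond, and C1-C2 drops to a single bond. C5-C9 rises to a double bond, and C6-C1 rises to a double bond. C2 ends as a ring methylene with two hydrogens, standing between the carbonyl carbon C8 and C1. The trifluoromethoxy group stands on C6, across the ring from C8.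

Reaction energies are differences between the reactant and the product, each at its lowest located minimum; the comparison is of electronic energies in the gas phase; the two levels differ in how the energy is computed, not in the structures: the geometries are those of B3LYP-D3(BJ)/def2-SVP. This step's reaction energy reads -23.4 kcal/mol at M06-2X/def2-TZVP and -25.6 kcal/mol at ωB97M-V/def2-TZVP; that is a shift of -2.2 kcal/mol. In this class, with 127 steps counted, the shift has its median at -2.3 kcal/mol; -3.1 kcal/mol to -1.8 kcal/mol holds eight of ten; this step is among those counted and lies inside that span. As to a further step of the class, take 2.3 kcal/mol off its reaction energy at M06-2X/def2-TZVP to estimate the one at ωB97M-V/def2-TZVP, usually to within 0.8 kcal/mol, that span's farthest reach from its median; that margin is on the change of level alone. Worked on this step, -23.4 kcal/mol less 2.3 kcal/mol makes -25.7 kcal/mol, against -25.6 kcal/mol at ωB97M-V/def2-TZVP, 0.1 kcal/mol away, inside the margin.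

How often such an estimate holds was counted on some computed cases of the class; for further cases it may hold less often.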